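The forecaster could see a drawing and the list of bonds that change. It could not see any number from the calculation.

The step as drawn is `C[n:6]1[n:1][n:7][c:4](CC2CCCC2)[n:9]1>>C[N-:6][N+:9]#[C:4]CC1CCCC1.[N:1]#[N:7]`.

As drawn, from left to right, this step is a loss of dinitrogen from a 2,5-disubstituted tetrazole to a nitrile imine.

The reactant `C[n:6]1[n:1][n:7][c:4](CC2CCCC2)[n:9]1` is a five-membered ring of four nitrogen atoms and one carbon atom. A methyl group stands on N6 and a cyclopentylmethyl group stands on C4. The two bonds that break are C4-N7 and N6-N1. N1 and N7 leave as `N#N`, and C4, N9 and N6 stay joined in the nitrile imine `C[N-][N+]#CCC1CCCC1`.

How high should the barrier be? The forecaster reasoned that the two alkyl groups would be spectators and would give the forming nitrile imine no stabilisation. It reasoned that the ring was the stable side and the nitrile imine the high-energy side, so the step should be costly in electronic energy.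

How should the two breaking bonds compare? The forecaster reasoned that N6-N1 was intrinsically weaker than C4-N7 and that a lone pair developing on N6 would aid its rupture. It expected N6-N1 to be stretched further than C4-N7 at the transition state. The forecaster expected both bonds to be stretched from their ring values and still short of separation.

What look should the transition state have? The forecaster judged that the dinitrogen fragment would still be strongly bound to the rest of the molecule. It concluded that the transition state should be central.

What does the step cost? Barriers are counted from the reactant at its lowest located minimum; unless something else is named they are given in electronic energy, in the gas phase, at ωB97M-V/def2-TZVP//B3LYP-D3(BJ)/def2-SVP. Between the two sides of the equation stands a 27.3 kcal/mol reaction energy in electronic energy between the separate, relaxed molecules of the two sides at ωB97M-V/def2-TZVP//B3LYP-D3(BJ)/def2-SVP in the gas phase. For the climb itself the calculation gives a 50.3 kcal/mol barrier in electronic energy above the reactant at its lowest located minimum at ωB97M-V/def2-TZVP//B3LYP-D3(BJ)/def2-SVP in the gas phase. The blind forecast of 43.0 kcal/mol for the barrier in electronic energy above the reactant at its lowest located minimum at ωB97M-V/def2-TZVP//B3LYP-D3(BJ)/def2-SVP in the gas phase lies 7.3 kcal/mol under the calculated value.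

How long are the two breaking bonds? For the carbon-nitrogen bond the optimised structures have a C4-N7 distance of 1.36 Å at the reactant end of the path and a C4-N7 distance of 1.81 Å at the transition state. The forecast of 1.95 Å for C4-N7 is 0.14 Å longer than the calculated value and counts as a hit. For the nitrogen-nitrogen bond the computed path shows an N6-N1 distance of 1.32 Å at the reactant end of the path and an N6-N1 distance of 2.14 Å at the transition state. The forecast of 2.10 Å for N6-N1 is 0.04 Å shorter than the calculated value and counts as a hit.

What motion carries the molecule across the saddle point? The saddle point has a single imaginary frequency of 430i cm-1. Of the stretching of the two breaking bonds in the imaginary mode, C4-N7 makes up 82%. Over the whole path, along the path the bonds change in one stage.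

How far have the bonds come at the saddle point? By bond order is meant the Wiberg bond order in the IAO basis, by charge the IAO charge, at B3LYP-D3(BJ)/def2-SVP. The two ring bonds that break show a C4-N7 bond order of 0.52 at the transition state and an N6-N1 bond order of 0.34. Beside them stand a C4-N9 bond order of 1.89 and an N1-N7 bond order of 2.50. C4-N7 stands at 62% of its change in bond order, and N6-N1 stands at 74% of its change in bond order. The two breaking bonds have made 68% of their change in bond order on average. The calculation assigns this point a synchronicity of 0.91 at the transition state. The blind forecast that the transition state would be central does not hold: this is a late transition state.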